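`C=[CH:3][C:2]1=[N:4][C:5]1(C)C`

Three bonds are at stake as drawn: C5-C3 forms, C5-C2 breaks and C2-C3 breaks. A further bond, C2-N4, is drawn double in the starting material and triple in what comes out of the step. The whole change reads `C=[CH:3][C:2]1=[N:4][C:5]1(C)C>>C=[CH:3][C:5](C)(C)[N+:4]#[C-:2]`.

The reactant `C=[CH:3][C:2]1=[N:4][C:5]1(C)C` holds a three-membered ring made of C2, N4 and C5. C5 carries two methyl groups, and C2 carries the vinyl group through C3. In the product `[C-:2]#[N+:4][C:5](C)(C)[CH:3]=C` the ring is gone. C5 keeps N4 and its two methyl groups and now holds the vinyl group as well, while C2 is left with N4 as its only neighbour, with a formal negative charge on C2 and a formal positive charge on N4. The vinyl group thus passes from C2 to C5, and C2 ends up as the terminal carbon of an isocyanide group.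

At the saddle point, three of the four labelled atoms form a ring, and one bond that changes lies outside that ring. The saddle point and the minima on both sides were optimised at B3LYP-D3(BJ)/def2-SVP; the other levels considered are single points on those structures.

Two questions are open for this case. How high is the barrier of such a step, in which a carbon group moves while a ring opens? And by how much does the number differ between the levels applied to this one saddle point?

A convention comes before any energy: what follows is electronic energy at B3LYP-D3(BJ)/def2-SVP in the gas phase wherever nothing else is named, with each barrier counted from the minimum at the reactant end of the path. As for the barrier, keeping the structures of the saddle point and of the minima on both sides as B3LYP-D3(BJ)/def2-SVP gave them, the barrier in electronic energy above the minimum at the reactant end of the path in the gas phase is 56.5 kcal/mol at B3LYP-D3(BJ)/def2-SVP, 58.2 kcal/mol at B3LYP/def2-SVP, 54.3 kcal/mol at M06-2X/def2-TZVP and 55.4 kcal/mol at ωB97M-V/def2-TZVP.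

The reaction energy is the second quantity to ask about. The optimisation level yields a reaction energy in electronic energy between the minima at the two ends of the path at B3LYP-D3(BJ)/def2-SVP in the gas phase that comes to -9.7 kcal/mol. With the dispersion term left out, the step has a reaction energy in electronic energy between the minima at the two ends of the path at B3LYP/def2-SVP//B3LYP-D3(BJ)/def2-SVP in the gas phase that comes to -7.8 kcal/mol. The next single points give a reaction energy in electronic energy between the minima at the two ends of the path at M06-2X/def2-TZVP//B3LYP-D3(BJ)/def2-SVP in the gas phase that comes to -11.9 kcal/mol. The remaining level returns a reaction energy in electronic energy between the minima at the two ends of the path at ωB97M-V/def2-TZVP//B3LYP-D3(BJ)/def2-SVP in the gas phase that comes to -12.7 kcal/mol.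

What remains is the set of shifts against the level of the geometries, taken in the same order. For the dispersion term, at B3LYP-D3(BJ)/def2-SVP, in electronic energy, the D3(BJ) dispersion term lowers the barrier, counted from the minimum at the reactant end of the path, by 1.7 kcal/mol. For the second comparison, going from B3LYP-D3(BJ)/def2-SVP to M06-2X/def2-TZVP//B3LYP-D3(BJ)/def2-SVP, in electronic energy in the gas phase, lowers the barrier, counted from the minimum at the reactant end of the path, by 2.2 kcal/mol. For the third, going from B3LYP-D3(BJ)/def2-SVP to ωB97M-V/def2-TZVP//B3LYP-D3(BJ)/def2-SVP, in electronic energy in the gas phase, lowers the barrier, counted from the minimum at the reactant end of the path, by 1.1 kcal/mol.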